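Read the groups at the reacting atoms as they are drawn on the board: `O=[C:8]([CH:3]=[N+:4]=[N-:7])[CH2:9]Cc1ccc(Cl)cc1>>[N:7]#[N:4].O=[C:8]=[CH:3][CH2:9]Cc1ccc(Cl)cc1`. The step drawn here, read from left to right, is a Wolff rearrangement.

What does the left side hold? You have one molecule, `[N-:7]=[N+:4]=[CH:3][C:8](=O)[CH2:9]Cc1ccc(Cl)cc1`, a diazo ketone. C8 is a carbonyl carbon: it carries its oxygen by a double bond and has two carbon neighbours, C3 and C9. C3 bears one hydrogen and the diazo group. In that group the inner nitrogen, N4, has the formal plus charge and the end nitrogen, N7, has the formal minus charge. C9 is a methylene carbon. It links C8 to a second methylene group, and that group carries a benzene ring with a chlorine para to the chain. Neither the second methylene group nor the ring has a label, and no bond there changes.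

Which bonds do change? Five of them, and you can read each one off the two sides. Start at the nitrogen end. C3-N4 breaks, and N4-N7 rises to a triple bond. The two nitrogens now form dinitrogen, `N#N`, a separate molecule.

And the carbon skeleton? C9-C8 breaks and C9-C3 forms, in the same step. The methylene carbon C9 has exchanged its carbon partner, C8, for C3. C8-C3 rises to a double bond.

What is new in the organic product, `O=[C:8]=[CH:3][CH2:9]Cc1ccc(Cl)cc1`? It is a ketene: C8 now bears two double bonds, one to its oxygen and one to C3, and it has no other substituent. C3 now bears its hydrogen and the chain through C9.

B3LYP-D3(BJ)/def2-SVP for energies, geometries and harmonic frequencies alike, an ideal gas at 298.15 K and 1 atm; in this class one molecule passes through the saddle point, and barriers count from the reactant at its lowest located minimum. Added here are the changes in zero-point energy and thermal enthalpy and the entropy term, which is minus the temperature times the change in entropy. The barrier goes from 43.4 kcal/mol in electronic energy to 38.4 kcal/mol in free energy: by -5.0 kcal/mol. By itself the entropy term is -2.0 kcal/mol: on one molecule's way to the saddle point, translation and nearly all rotation stay as they were. In the 104 reactions counted for this class the median correction is -4.9 kcal/mol, four in five from -5.6 kcal/mol to -3.6 kcal/mol; here it lies inside that range. What to try on a further reaction of the class: take off 4.9 kcal/mol, allow a margin of 1.3 kcal/mol; at least four cases in five stayed inside that. What the median correction gives here, 38.5 kcal/mol, misses the computed 38.4 kcal/mol by 0.1 kcal/mol: inside the margin.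

How often such an estimate holds was counted on some computed cases of the class; for further cases it may hold less often.

With the geometries unchanged, a better level, ωB97M-V/def2-TZVP, gives this step an electronic barrier of 32.9 kcal/mol.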